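A: The 4-acetylphenyl member as drawn is `CC(=O)c1ccc([C:4](=O)[O:9]/[CH:3]=[CH:6]\[C:8](C)=[O:2])cc1>>CC(=O)c1ccc([C:4](=O)[O:2]/[C:8](C)=[CH:6]\[CH:3]=[O:9])cc1`. C4 is the acyl carbon and bears the 4-acetylphenyl group, while C8 bears a methyl group and the ketone oxygen O2.

B: And the other member?

A: It is `CC(C)[C:4](=O)[O:9]/[CH:3]=[CH:6]\[C:8](C)=[O:2]>>CC(C)[C:4](=O)[O:2]/[C:8](C)=[CH:6]\[CH:3]=[O:9]`, the same chain with an isopropyl group on C4.

B: Does the varied group sit on an atom that changes its bonds?

A: Yes. O2-C4 forms and O9-C4 breaks, so the acyl group moves from O9 to O2. Along the chain, C8-C6 rises to a double bond, C6-C3 drops to a single bond, C3-O9 rises to a double bond and O2-C8 drops to a single bond.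

B: What would one expect from the structures alone?

A: The forecaster reasoned that O2 would attack C4 as a nucleophile with loss of O9. The isopropyl group should donate mildly and leave C4 less electrophilic, and its branching next to C4 should push the barrier up. The 4-acetylphenyl group should pull electron density out of the carbonyl and make C4 a better electrophile. Loss of conjugation between ring and carbonyl should cost that member something as C4 pyramidalizes. The forecaster judged that the polar gain would outweigh this cost. The forecaster expected the 4-acetylphenyl member to have the lower barrier by a definite margin.

B: And the barriers?

A: For the energies, the level is ωB97M-V/def2-TZVP//B3LYP-D3(BJ)/def2-SVP in the gas phase and the energies are given in electronic energy, unless something else is named; a barrier is counted from the reactant at its lowest located minimum. The blind forecast that the 4-acetylphenyl member would have the lower barrier does not hold: the barrier in electronic energy above the reactant at its lowest located minimum at ωB97M-V/def2-TZVP//B3LYP-D3(BJ)/def2-SVP in the gas phase for the isopropyl member, 16.1 kcal/mol, is lower than that for the 4-acetylphenyl member, 20.0 kcal/mol.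

B: How wide is the gap?

A: The barrier in electronic energy above the reactant at its lowest located minimum at ωB97M-V/def2-TZVP//B3LYP-D3(BJ)/def2-SVP in the gas phase of the isopropyl member lies 3.9 kcal/mol below that of the 4-acetylphenyl member. The blind forecast of 2.0 kcal/mol for the gap by which the 4-acetylphenyl member would lie below the other, both barriers taken in electronic energy above the reactant at its lowest located minimum at ωB97M-V/def2-TZVP//B3LYP-D3(BJ)/def2-SVP in the gas phase, came out 5.9 kcal/mol too large.

B: Now the transition states. C4 carries the change, and O2-C4 and O9-C4 both end on it. What do those bonds look like?

A: By bond order is meant the Wiberg bond order in the IAO basis, by charge the IAO charge, at B3LYP-D3(BJ)/def2-SVP. The two members are about the same in the share of its change in bond order that O2-C4 has made, the share of its change in bond order that O9-C4 has made, the charge on O2, the charge on O9 and the charge on C4, all at the transition state.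

B: Where does the saddle point sit along the path?

A: The transition state is central in both members.

B: And where does the step end?

A: The reaction energy in electronic energy between the separate, relaxed molecules of the two sides at ωB97M-V/def2-TZVP//B3LYP-D3(BJ)/def2-SVP in the gas phase for the isopropyl member, 2.2 kcal/mol, is lower than that for the 4-acetylphenyl member, 5.4 kcal/mol.

B: What of the barriers from the geometry optimisations?

A: There, the barrier in electronic energy above the reactant at its lowest located minimum at B3LYP-D3(BJ)/def2-SVP in the gas phase for the 4-acetylphenyl member, 18.9 kcal/mol, is higher than that for the isopropyl member, 13.6 kcal/mol.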